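`[CH:1]#[N+:2][CH2-:7].C[C:4](C=O)=[CH2:6]>>C[C@@:4]1(C=O)[CH:1]=[N:2][CH2:7][CH2:6]1`

`[CH:1]#[N+:2][CH2-:7].C[C:4]([N+](=O)[O-])=[CH2:6]>>C[C@:4]1([N+](=O)[O-])[CH:1]=[N:2][CH2:7][CH2:6]1`

The two reactions shown share their class: either one, taken from left to right as drawn, is a 1,3-dipolar cycloaddition of a nitrile ylide to an alkene.

The two structures differ in a single group on C4: the formyl member carries a formyl group there, the nitro member a nitro group. On the left-hand side of each reaction stand two molecules: the nitrile ylide, in which N2 is bonded to C1 and C7, and an alkene with the double bond C4-C6, where C6 is the methylene end. The right-hand side is one molecule, a five-membered ring of C1, N2, C7, C6 and C4. It has two bonds that the left-hand side lacks, C1-C4 and C7-C6. C4-C6 drops to a single bond, and the carbon-nitrogen triple bond stands as a double bond in the ring. No pair of bonded atoms is parted. The varied group sits directly on C4, an atom whose bonds change: an alkene carbon on the left-hand side, a ring carbon on the right-hand side.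

The reaction energies compared are electronic ones, from the single level B3LYP-D3(BJ)/def2-SVP; right-hand side less left-hand side, taken between the separate, relaxed molecules of the two sides: that is either member's reaction energy; reactants and products keep their gas-phase structures, and the solvent model is applied to these in a single-point calculation; which member has the lower, that is the more negative, reaction energy is said only for differences above 1.0 kcal/mol. For the reaction energy in the gas phase the calculation returns -64.5 kcal/mol for the formyl member and -69.9 kcal/mol for the nitro member: the nitro member is lower in reaction energy by 5.4 kcal/mol. The formyl member's reaction energy in a conductor-like polarizable continuum model of toluene amounts to -64.2 kcal/mol, the nitro member's to -69.4 kcal/mol: the nitro member is lower in reaction energy by 5.2 kcal/mol. Run the nitro member's reaction forwards and the formyl member's backwards, on paper: the energy of that exchange is the nitro member's reaction energy less the formyl member's. The shifts from the gas phase to the conductor-like model of toluene are +0.3 kcal/mol (the formyl member) and +0.5 kcal/mol (the nitro member); the difference reads -5.4 kcal/mol in the gas phase and -5.2 kcal/mol in the conductor-like model of toluene and so changes by 0.2 kcal/mol. From 176 reactions of this class 149 pairs were formed and counted: 0.2 kcal/mol is the median size of a difference's change, 0.3 kcal/mol that of a reaction energy's shift; in eight pairs out of ten the change is 0.3 kcal/mol or less; for the 115 pairs that can be ranked in the gas phase, the ranking in the conductor-like model of toluene is the same in 113, reversed in none and too close to call in 2; this pair was itself counted. For a pair of the class that was not counted, estimate the difference in the conductor-like model of toluene by the one in the gas phase; eight times out of ten the two lie within 0.3 kcal/mol; of the 115 ranked pairs the ranking survives in 113; for a single reaction energy the median shift is 0.3 kcal/mol, above the difference's 0.2 kcal/mol yet under two times that; agreement between the two settings is counted; the accuracy of the continuum model is a separate matter. Carried over unchanged, this pair's difference would be off by 0.2 kcal/mol, within the 0.3 kcal/mol allowed; and the nitro member keeps the lower reaction energy from the gas phase to the conductor-like model of toluene.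

How often such an estimate holds was counted on some computed cases of the class; for further cases it may hold less often.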